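`c1ccc([C:2]#[N+:5][CH2-:1])cc1.COC(=O)OC[C:3]#[CH:7]>>COC(=O)OC[C:3]1=[CH:7][C:2](c2ccccc2)=[N:5][CH2:1]1`

`c1ccc([C:2]#[N+:5][CH2-:1])cc1.FC(F)(F)C[C:3]#[CH:7]>>FC(F)(F)C[C:3]1=[CH:7][C:2](c2ccccc2)=[N:5][CH2:1]1`

As drawn, from left to right, either reaction is a 1,3-dipolar cycloaddition of a nitrile ylide to an alkyne.

The methoxycarbonyloxy member and the trifluoromethyl member share one partner, the nitrile ylide, and one set of reacting atoms. In the ylide a phenyl ring is attached to C2, C2 is drawn triply bonded to N5, and N5 carries a positive formal charge and is bonded to C1, a methylene carbon with a negative formal charge. The second partner in each member is a terminal alkyne: C7 carries the hydrogen, C3 carries a methylene carbon, and C7-C3 is the triple bond. Two bonds form in each member: C2-C7 joins the phenyl-bearing end of the ylide to the terminal alkyne carbon, and C1-C3 joins the methylene end of the ylide to the substituted alkyne carbon. Every atom of both partners stays in the product.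

The one change lies on the methylene carbon of the alkyne. In the methoxycarbonyloxy member that carbon bears the methoxycarbonyloxy group, an oxygen bound to a carbonyl carbon that carries a methoxy group. In the trifluoromethyl member it bears the trifluoromethyl group, a carbon with three fluorines. The methylene carbon stands next to C3, an atom that gains a bond, and the changed group lies one atom further off.

Each product is a five-membered ring of C1, C3, C7, C2 and N5. The ring holds two double bonds, C7-C3 and one from the phenyl-bearing carbon to nitrogen, while C1 is a methylene carbon between N5 and C3.

Which barrier is the lower is said only for gaps over 1.0 kcal/mol; the numbers compared are electronic energies in the gas phase; either member's barrier starts from the separated molecules; one set of geometries, from B3LYP-D3(BJ)/def2-SVP, serves both levels.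

The methoxycarbonyloxy member's barrier stands at 2.9 kcal/mol and the trifluoromethyl member's at 4.6 kcal/mol at B3LYP-D3(BJ)/def2-SVP: the methoxycarbonyloxy member has the lower one, by 1.7 kcal/mol.

The methoxycarbonyloxy member comes to a barrier of 4.4 kcal/mol at B3LYP-D3(BJ)/def2-TZVP, the trifluoromethyl member to one of 6.1 kcal/mol; the gap is 1.7 kcal/mol, and the lower barrier is the methoxycarbonyloxy member's.

Between B3LYP-D3(BJ)/def2-SVP and B3LYP-D3(BJ)/def2-TZVP the two barriers move by +1.5 kcal/mol (the methoxycarbonyloxy member) and +1.5 kcal/mol (the trifluoromethyl member); the gap, the trifluoromethyl member's barrier less the methoxycarbonyloxy member's, stays at +1.7 kcal/mol: no move, to the tenth.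

With 136 pairs of 153 reactions of this class counted, 1.6 kcal/mol is the median size of a barrier's move and 0.3 kcal/mol that of a gap's; eight of ten gaps move by 0.6 kcal/mol or less; 99 of the pairs have a gap that is called at B3LYP-D3(BJ)/def2-SVP: at B3LYP-D3(BJ)/def2-TZVP the order is kept in 87 of these, turned round in none and too close to call in 12; the count holds this pair too.

If a further pair of this class is in question, the estimate of the gap at B3LYP-D3(BJ)/def2-TZVP is the gap at B3LYP-D3(BJ)/def2-SVP, to within 0.6 kcal/mol in eight cases of ten; a single barrier is another matter: its median move, 1.6 kcal/mol, is at least twice the gap's, 0.3 kcal/mol; how true either level is lies outside these numbers.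

Worked on this pair: a move of 0.0 kcal/mol, within the 0.6 kcal/mol that eight of ten keep; the methoxycarbonyloxy member has the lower barrier at B3LYP-D3(BJ)/def2-SVP and at B3LYP-D3(BJ)/def2-TZVP alike: the order holds.

How often such an estimate holds was counted on some computed cases of the class; for further cases it may hold less often.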